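The bonds to be made in `COC(=O)[C:8](C(C)=O)=[N+:3]=[N-:7].COCC[C:9]#[CH:4]>>COCC[C:9]1=[CH:4][C@:8](C(C)=O)(C(=O)OC)[N:3]=[N:7]1` are C8-C4 and N7-C9. As drawn, from left to right, this step is a 1,3-dipolar cycloaddition of a diazo compound to an alkyne. C8 carries the acetyl group and the methyl ester group, C9 the methoxyethyl chain, and C4 its hydrogen. As drawn, neither molecule has to give up a bond entirely: C8-N3 drops to a single bond, and C4-C9, a triple bond in the alkyne, drops to the double bond of the new ring. That ring closes through C9, C4, C8, N3 and N7, five atoms, with C8 as its one saturated centre.

The saddle point between these two sides and the minima on either side of it were optimised at B3LYP-D3(BJ)/def2-SVP, and each other level in this discussion is a single point on those structures. How high does the saddle point stand at the level of its own geometry? What happens to that barrier at each other level, and what does the dispersion term contribute? The setting, unless another is named: electronic energy, B3LYP-D3(BJ)/def2-SVP, the gas phase, with a barrier measured from the separated molecules.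

Take the shifts first, each counted from the geometry's own level. Going from B3LYP-D3(BJ)/def2-SVP to B3LYP/6-31G(d)//B3LYP-D3(BJ)/def2-SVP, in electronic energy in the gas phase, raises the barrier, counted from the separated molecules, by 8.5 kcal/mol. Within the geometry's own level there is also a dispersion term, and at B3LYP-D3(BJ)/def2-SVP, in electronic energy, the D3(BJ) dispersion term lowers the barrier, counted from the separated molecules, by 10.3 kcal/mol. Two of the other levels share a functional and differ in basis set. With the first of them, going from B3LYP-D3(BJ)/def2-SVP to M06-2X/6-311+G(d,p)//B3LYP-D3(BJ)/def2-SVP, in electronic energy in the gas phase, raises the barrier, counted from the separated molecules, by 6.5 kcal/mol. With the second, going from B3LYP-D3(BJ)/def2-SVP to M06-2X/def2-TZVP//B3LYP-D3(BJ)/def2-SVP, in electronic energy in the gas phase, raises the barrier, counted from the separated molecules, by 8.8 kcal/mol. The remaining level has a functional of its own, and going from B3LYP-D3(BJ)/def2-SVP to ωB97X-D/6-311+G(d,p)//B3LYP-D3(BJ)/def2-SVP, in electronic energy in the gas phase, raises the barrier, counted from the separated molecules, by 6.9 kcal/mol.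

How high, then, is the saddle point at each level? Keeping the structures of the saddle point and of the minima on both sides as B3LYP-D3(BJ)/def2-SVP gave them, the barrier in electronic energy above the separated molecules in the gas phase is 20.5 kcal/mol at B3LYP-D3(BJ)/def2-SVP, 29.0 kcal/mol at B3LYP/6-31G(d), 30.8 kcal/mol at B3LYP/def2-SVP, 27.0 kcal/mol at M06-2X/6-311+G(d,p), 29.3 kcal/mol at M06-2X/def2-TZVP and 27.4 kcal/mol at ωB97X-D/6-311+G(d,p).

What energy separates the two sides of the step at each level? The calculation gives a -39.0 kcal/mol reaction energy at B3LYP-D3(BJ)/def2-SVP in the gas phase, in electronic energy, between the separate, relaxed molecules of the two sides. Next come a -34.3 kcal/mol reaction energy at B3LYP/6-31G(d)//B3LYP-D3(BJ)/def2-SVP in the gas phase, in electronic energy, between the separate, relaxed molecules of the two sides and a -31.3 kcal/mol reaction energy at B3LYP/def2-SVP//B3LYP-D3(BJ)/def2-SVP in the gas phase, in electronic energy, between the separate, relaxed molecules of the two sides. The pair that shares a functional returns a -36.9 kcal/mol reaction energy at M06-2X/6-311+G(d,p)//B3LYP-D3(BJ)/def2-SVP in the gas phase, in electronic energy, between the separate, relaxed molecules of the two sides and a -33.9 kcal/mol reaction energy at M06-2X/def2-TZVP//B3LYP-D3(BJ)/def2-SVP in the gas phase, in electronic energy, between the separate, relaxed molecules of the two sides. The list closes with a -40.3 kcal/mol reaction energy at ωB97X-D/6-311+G(d,p)//B3LYP-D3(BJ)/def2-SVP in the gas phase, in electronic energy, between the separate, relaxed molecules of the two sides.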